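`CN1[CH2:7][C:8](F)=[C:2](C)[CH2:1]1`

The two carbons that lose hydrogen, C1 and C7, are the methylene carbons of a five-membered ring, and both are bonded to the ring nitrogen, which carries a methyl group. Next to C7 stands C8, which bears the fluorine; next to C1 stands C2, which bears a methyl group, and C2 and C8 share the ring's drawn double bond. The step as drawn is `CN1[CH2:7][C:8](F)=[C:2](C)[CH2:1]1>>Cn1[cH:7][c:8](F)[c:2](C)[cH:1]1.[H][H]`. As drawn, from left to right, this step is a loss of dihydrogen from a five-membered ring (a 1,4-elimination across the ring). H7 leaves C7 and H1 leaves C1, so H7-C7 and C1-H1 break while H7-H1 forms. In the ring as drawn on the right, C7-C8 and C2-C1 gain double-bond character and C8-C2 drops to a single bond.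

From these structures one would expect the two carbon-hydrogen bonds, the ring double bond and the nitrogen lone pair to reorganise at once. The forecaster reasoned that no intermediate would be plausible, and that a single transition state should connect the two ends in one stage. It also expected bond breaking to lead: the carbon-hydrogen bonds should lengthen appreciably before H7-H1 reached its final length, so H7-C7 should change before H7-H1. The forecaster argued that two hydrogens on non-adjacent carbons would have to come together, and that such a step should carry a high barrier. Stabilisation of the forming ring should soften that barrier slightly. With a high barrier and a small reaction energy, the transition state should lie roughly midway and count as central.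

The path itself can now be followed. Barriers are counted from the minimum at the reactant end of the path; unless something else is named they are given in electronic energy, in the gas phase, at B3LYP-D3(BJ)/def2-SVP. Throughout, the bond orders are of Wiberg's kind, in the IAO basis. In the calculation, the atoms to watch are H7 and H1 on their carbons C7 and C1: at 1% of the stretch of the path in which the bonds change the electronic energy at B3LYP-D3(BJ)/def2-SVP in the gas phase is 20.3 kcal/mol above the minimum at the reactant end of the path, with H7-H1 at 1.73 Å (bond order 0.04), H7-C7 at 1.17 Å (0.86), C1-H1 at 1.17 Å (0.87).

Where does the transition state lie? The transition state comes at 36% of the stretch of the path in which the bonds change. The blind forecast that the transition state would be central holds: judged by how far the bond changes have come at the transition state, 46% on average (under 40% early, over 60% late), the transition state is central; the per cent of the stretch says where it lies on the way, which is another measure.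

How high is that saddle point? The calculation gives a 51.1 kcal/mol barrier in electronic energy above the minimum at the reactant end of the path at ωB97M-V/def2-TZVP//B3LYP-D3(BJ)/def2-SVP in the gas phase. Beside it stands a 48.4 kcal/mol barrier in electronic energy above the minimum at the reactant end of the path at B3LYP-D3(BJ)/def2-SVP in the gas phase. The blind forecast of 47.0 kcal/mol for the barrier in electronic energy above the minimum at the reactant end of the path at B3LYP-D3(BJ)/def2-SVP in the gas phase was 1.4 kcal/mol too low, which counts as a hit.

In what sequence do H7-C7 and H7-H1 change? The blind forecast that H7-C7 would change before H7-H1 along the path does not hold: along the path H7-C7 and H7-H1 change together. And the two bonds to carbon, H7-C7 and C1-H1? Along the path H7-C7 and C1-H1 change together, and H7-C7 and C1-H1 are about equally far along at the transition state. As for the shape of the path, the blind forecast that the path would run in one stage holds: the path runs in one stage.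

The same three bonds return on the computed path, where at 77% of the stretch of the path in which the bonds change the electronic energy at B3LYP-D3(BJ)/def2-SVP in the gas phase is 28.8 kcal/mol above the minimum at the reactant end of the path, with H7-H1 at 0.78 Å (bond order 0.87), H7-C7 at 1.95 Å (0.09), C1-H1 at 1.94 Å (0.09). At 77% of that stretch the path is not yet at its end: the energy there lies 21.1 kcal/mol above the minimum at the product end of the path. The step carries a reaction energy of 7.7 kcal/mol in electronic energy between the minima at the two ends of the path at B3LYP-D3(BJ)/def2-SVP in the gas phase.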